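How high is the barrier in this one step, and how close do the two reacting carbons stand at its top: `CCCCN(Cc1ccc(C(=O)NO)cc1)C(=O)c1cc(C(C)C)[c:1](O)[cH:6][c:3]1O.[CH3:7]>>CCCCN(Cc1ccc(C(=O)NO)cc1)C(=O)C1=CC(C(C)C)=[C:1](O)[C@H:6]([CH3:7])[C:3]1O`? The source is the neural network potential OrbMol v2.

A sceptic begins with what the drawing alone can settle. In kind, the step is an addition of a small carbon radical to a carbon of a six-membered aromatic ring. One bond forms, C6-C7, and it joins the methyl carbon to the ring carbon that carries a hydrogen. Nothing breaks as drawn. Two hydroxyl groups flank the reacting carbon, one on C1 and one on C3. The isopropyl group stands on the ring carbon next to C1, and the amide group stands on the ring carbon next to C3. In the drawn product, C6 carries both its hydrogen and the methyl group, C1-C6 and C6-C3 are single bonds, and the unpaired electron is placed on C3.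

The drawing cannot say how much the ring gives at C6, so lengths are needed. What do the two ring bonds measure in the intact ring? The calculation has C6-C3 at 1.39 Å at the reactant end of the path and C1-C6 at 1.38 Å.

How long is the forming bond at the transition state, and what do the ring bonds measure in that same picture? The optimised structure has C6-C7 at 2.19 Å at the transition state, alongside C6-C3 at 1.41 Å and C1-C6 at 1.41 Å.

What do the same three bonds measure on the other side of the step? There the structure has C6-C7 at 1.55 Å at the product end of the path, with C6-C3 at 1.49 Å and C1-C6 at 1.50 Å.

Lengths alone leave the opening question open, and an energy needs its terms stated. For the energies, the measure is electronic energy in the gas phase, the zero the separated molecules, where nothing else is named.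

So how high is it? The methyl radical and the substrate meet a 7.1 kcal/mol barrier. Only one starting conformer was followed. One correction fitted to DFT is in the numbers, the separated reactants raised by four tenths of a kcal/mol.

And where does the step finish? The computed figure for the two sides is a reaction energy of -18.5 kcal/mol between the separate, relaxed molecules of the two sides. The potential copies ωB97M-V/def2-TZVPD.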